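`O=[C:8]=[CH2:1].O=[CH:6]NO`

Two bonds have to be made here, C8-H6 and C1-C6, and one has to be broken, C6-H6. Reading the drawings, H6 leaves the formyl carbon C6 of `O=[CH:6]NO` and ends up on C8 of `[CH2:1]=[C:8]=O`, while the methylene carbon C1 of that same molecule bonds to C6. C1-C8, a double bond as drawn, drops to a single bond. In `O=[CH:8][CH2:1][C:6](=O)NO`, C8 is an aldehyde carbon, and C6 keeps its oxygen and its nitrogen.

At the saddle point the reacting atoms form a ring of four atoms: C1, C8, H6 and C6. That saddle point and the minima on both sides were optimised at B3LYP-D3(BJ)/def2-SVP, and the other two levels here are single points on those same structures.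

When I read a barrier for a step like this, I want to know which level stands behind the number. How much does the barrier shift from one level to another? And how high is it at each of them? Unless something else is named, an energy here is an electronic energy at B3LYP-D3(BJ)/def2-SVP in the gas phase, and a barrier is counted from the separated molecules.

In the first single point, going from B3LYP-D3(BJ)/def2-SVP to M06-2X/def2-TZVP//B3LYP-D3(BJ)/def2-SVP, in electronic energy in the gas phase, raises the barrier, counted from the separated molecules, by 4.7 kcal/mol. For the second, going from B3LYP-D3(BJ)/def2-SVP to ωB97M-V/def2-TZVP//B3LYP-D3(BJ)/def2-SVP, in electronic energy in the gas phase, raises the barrier, counted from the separated molecules, by 2.6 kcal/mol.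

Beside those shifts I want the barriers themselves. In the calculation, with the saddle point and the minima on both sides kept as optimised at B3LYP-D3(BJ)/def2-SVP, the barrier in electronic energy above the separated molecules in the gas phase comes to 51.8 kcal/mol at B3LYP-D3(BJ)/def2-SVP, 56.5 kcal/mol at M06-2X/def2-TZVP and 54.4 kcal/mol at ωB97M-V/def2-TZVP.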